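Look at the bonds that have to be made and broken in `CCC[CH2:7][c:9]1[n:6][o:2][c:1](=O)[o:3]1>>CCC[CH2:7][N:6]=[C:9]=[O:3].O=[C:1]=[O:2]`: C7-N6 forms, and C7-C9, N6-O2 and C1-O3 break. That is one bond formed and three broken. C9-O3 rises to a double bond, and O2-C1 rises to a double bond.

What are you looking at on the left? The reactant `CCC[CH2:7][c:9]1[n:6][o:2][c:1](=O)[o:3]1` has a ring of five atoms: C9, N6, O2, C1 and O3, in that sequence around it. C1 carries a carbonyl oxygen outside the ring, and C9 carries the butyl chain through its methylene end, C7. C9 and N6 share the double bond of the ring as drawn. No atom bears a formal charge on either side of the arrow.

Now walk round the atoms one by one. What happens at N6? It is bonded to O2 on the left and to C7 on the right, and it stays joined to C9 by a double bond. What happens at C9? It gives up C7 and keeps both of its ring neighbours, N6 and O3, and on the right it has a double bond to each. And C1? It parts from O3 and keeps O2 and its carbonyl oxygen. The ring comes apart into two fragments. N6, C9 and O3 take up the butyl chain and become the isocyanate `CCCCN=C=O`; C1, with O2 and the carbonyl oxygen, becomes carbon dioxide `O=C=O`. The right side has no ring.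

How many steps does all this take? One: these changes belong to a single step, with one saddle point between the two ends. How high is it?

Each number in a solvent rests on single points at the gas-phase geometries, in electronic energy at B3LYP-D3(BJ)/def2-SVP, and is set against the gas phase; the barrier is counted from the minimum at the reactant end of the path; up to 0.5 kcal/mol counts as about the same. The calculation finds a barrier of 38.3 kcal/mol in the gas phase for this step. For acetonitrile, the conductor-like model raises the barrier by 1.0 kcal/mol; SMD raises it by 1.0 kcal/mol. For toluene, the conductor-like model raises the barrier by 0.5 kcal/mol; SMD raises it by 0.5 kcal/mol: both count as about the same as in the gas phase. In the conductor-like model the barrier comes out about the same in acetonitrile and in toluene: 0.5 kcal/mol apart. By charge is meant the IAO charge. The labelled atoms are C1, O2, O3, N6, C7 and C9 as drawn, and at them C7-N6 forms, C7-C9, N6-O2 and C1-O3 break, C9-O3 rises to a double bond and O2-C1 rises to a double bond. The labelled atoms bear 0.34 e more charge, whatever its sign, at the transition state than at the reactant end of the path. Take 100 steps computed alike whose labelled atoms bear over 0.10 e more charge, signs aside, at the transition state: acetonitrile in the conductor-like model lowers the barrier in 64 of them, leaves it about the same in 20 and raises it in 16; this step is among the 16 with the higher barrier; in SMD acetonitrile raises this step's barrier.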